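Take the bonds that have to be made and broken, by their atom labels, and read them from the reaction as drawn: `[H]/N=[CH:4]\[C:5](=N/[H])[NH:3]/[N:8]=N\C>>[H]/N=[CH:4]\[N:8]=N\C.N=[C:5]=[NH:3]`. The steps of its class are taken from two public data sets and computed anew: those in which the same pattern of bonds between the same elements forms, breaks and changes in order.

So what is that pattern here? One bond forms, C4-N8, and two bonds break, C5-C4 and N3-N8, while N3-C5 rises to a double bond. Now, what sits on these atoms? You start from one open chain, `[H]/N=[CH:4]\[C:5](=N/[H])[NH:3]/[N:8]=N\C`. C5 carries three things: a doubly bonded nitrogen with a hydrogen on it, the carbon C4, and the nitrogen N3. C4 bears one hydrogen and has its own doubly bonded nitrogen, again with a hydrogen on it. N3 bears one hydrogen and is bonded to N8, and N8 is doubly bonded to a further nitrogen that carries the methyl group. You are looking, then, at a chain of three nitrogens hanging on C5, with a methyl group at its far end.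

Which atoms take part? C4, C5, N3 and N8 are the reacting atoms, and at the saddle point they form a ring of four atoms. And what comes out? Two molecules, `[H]/N=[CH:4]\[N:8]=N\C` and `N=[C:5]=[NH:3]`. In `[H]/N=[CH:4]\[N:8]=N\C`, C4 bears N8 in place of C5, and N8 keeps its double bond to the nitrogen with the methyl group. In `N=[C:5]=[NH:3]`, C5 is a carbon with two double bonds to nitrogen, one of them to N3, and that makes this molecule a carbodiimide.

The geometries come from B3LYP-D3(BJ)/def2-SVP; the barriers, electronic energies in the gas phase, count from the minimum at the reactant end of the path. From B3LYP/def2-SVP to B3LYP-D3(BJ)/def2-SVP this step's barrier goes from 69.6 kcal/mol to 69.2 kcal/mol: by -0.4 kcal/mol. For that change the class's median is -0.7 kcal/mol over 48 steps computed alike; eight of ten lie between -1.4 kcal/mol and 0.0 kcal/mol; this step lies inside that span. A next step of this class computed alike: its barrier at B3LYP/def2-SVP plus the class's median, give or take 0.7 kcal/mol, is what to expect at B3LYP-D3(BJ)/def2-SVP: it held in eight of ten or more of these steps. For this step the sum is 68.9 kcal/mol and the barrier at B3LYP-D3(BJ)/def2-SVP 69.2 kcal/mol: 0.3 kcal/mol apart, within the allowance; taken as it is, the barrier at B3LYP/def2-SVP misses that at B3LYP-D3(BJ)/def2-SVP by 0.4 kcal/mol; this step is one of the 48 steps counted.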